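The azide `N#Cc1ccc([N:4]=[N+:8]=[N-:3])cc1` carries a 4-cyanophenyl group on N4. The alkene `C/[CH:6]=[CH:2]\OC(F)(F)F` carries a methyl group on C6 and a trifluoromethoxy group on C2. The second member keeps this alkene and has a trimethylsilyl group on N4, as in `C[Si](C)(C)[N:4]=[N+:8]=[N-:3]`. The reaction of the first member is drawn as `N#Cc1ccc([N:4]=[N+:8]=[N-:3])cc1.C/[CH:6]=[CH:2]\OC(F)(F)F>>C[C@H:6]1[N:3]=[N:8][N:4](c2ccc(C#N)cc2)[C@H:2]1OC(F)(F)F`. N4-C2 forms, N3-C6 forms, and a ring of five atoms closes. The one change therefore sits directly on N4, an atom that takes on a new bond in this step.

What should this change do to the barrier? The forecaster reasoned that the oxygen on C2 would leave the alkene only moderately rich in electrons. It argued that the accepting orbital of the azide would then matter most. The forecaster thought that the aryl ring and its cyano group would pull density out of the azide and lower that orbital. It reasoned that the trimethylsilyl group would act as a net donor to N4 and leave the orbital higher. The forecaster expected the 4-cyanophenyl member to have the lower barrier, and it guessed how wide the gap between the two would be.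

Unless the sentence names something else, read every energy as electronic energy at ωB97M-V/def2-TZVP on geometries from B3LYP-D3(BJ)/def2-SVP in the gas phase and every barrier as measured from the separated molecules. As to the order of the two barriers, the blind forecast that the 4-cyanophenyl member would have the lower barrier holds: the barrier in electronic energy above the separated molecules at ωB97M-V/def2-TZVP//B3LYP-D3(BJ)/def2-SVP in the gas phase for the 4-cyanophenyl member, 21.0 kcal/mol, is lower than that for the trimethylsilyl member, 23.6 kcal/mol. The blind forecast of 3.0 kcal/mol for the gap by which the 4-cyanophenyl member would lie below the other, both barriers taken in electronic energy above the separated molecules at ωB97M-V/def2-TZVP//B3LYP-D3(BJ)/def2-SVP in the gas phase, came out 0.4 kcal/mol too large, which counts as a hit. In the calculation, the barrier in electronic energy above the separated molecules at ωB97M-V/def2-TZVP//B3LYP-D3(BJ)/def2-SVP in the gas phase of the 4-cyanophenyl member lies 2.6 kcal/mol below that of the trimethylsilyl member. The barrier in electronic energy above the separated molecules at B3LYP-D3(BJ)/def2-SVP in the gas phase for the 4-cyanophenyl member, 14.2 kcal/mol, is lower than that for the trimethylsilyl member, 16.8 kcal/mol.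

Now the two transition states. Bond orders are Wiberg bond orders in the IAO basis and charges are IAO charges, at B3LYP-D3(BJ)/def2-SVP. How far have N4-C2 and N3-C6 come at this point? The transition state is early in both members, and the two members are about the same in the mean share of their change in bond order that the two forming bonds have made and the charge on C6, all at the transition state.

How evenly do the forming bonds change in each member? The synchronicity at the transition state of the 4-cyanophenyl member, 0.83, is smaller than that at the transition state of the trimethylsilyl member, 0.94.

What charge sits on the atom that bears the changed group? The charge on N4 at the transition state of the 4-cyanophenyl member, -0.19 e, is more positive than that at the transition state of the trimethylsilyl member, -0.43 e. Its new partner, C2, comes next. The 4-cyanophenyl member shows a charge of 0.07 e on C2 at the transition state of the 4-cyanophenyl member, and the trimethylsilyl member shows a charge of 0.05 e on C2 at the transition state of the trimethylsilyl member.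

Where does the step end? The rings drawn for the two members are `C[C@H]1N=NN(c2ccc(C#N)cc2)[C@H]1OC(F)(F)F` and `C[C@H]1N=NN([Si](C)(C)C)[C@H]1OC(F)(F)F`. The reaction energy in electronic energy between the separate, relaxed molecules of the two sides at ωB97M-V/def2-TZVP//B3LYP-D3(BJ)/def2-SVP in the gas phase for the 4-cyanophenyl member, -33.5 kcal/mol, is lower than that for the trimethylsilyl member, -29.3 kcal/mol.

One reacting atom of the azide remains. N3 stands at the other end of the azide from N4, and it bonds to C6. The charge on N3 at the transition state of the 4-cyanophenyl member, -0.14 e, is more positive than that at the transition state of the trimethylsilyl member, -0.20 e.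

Does the charge on N3 at the transition state go along with the barrier in this pair?

In this pair the lower barrier in electronic energy above the separated molecules at ωB97M-V/def2-TZVP//B3LYP-D3(BJ)/def2-SVP in the gas phase goes with the less negative charge on N3 at the transition state.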